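Two bonds have to be made in `CS[c:6]1o[cH:5][cH:8][cH:9]1.c1ccc([N:7]=[O:3])cc1>>CS[C@:6]12O[C@H:5]([CH:8]=[CH:9]1)[N:7](c1ccccc1)[O:3]2`: C5-N7 and C6-O3. As drawn, from left to right, this step is a hetero-Diels-Alder reaction of a diene with a heterodienophile. N7-O3 drops to a single bond. C5-C8 and C9-C6 drop to single bonds, and C8-C9 rises to a double bond. The drawing shows no bond that breaks outright.

In the drawn reactants, C6 carries the methylthio group and C5 carries a hydrogen, and both stand next to the ring oxygen of the furan. N7 carries the phenyl group and is double-bonded to O3. Each new bond joins one of these two ring carbons to an atom of the nitroso group: C5 takes the nitrogen and C6 takes the oxygen. In the drawn product the ring oxygen bridges C5 and C6, so the five-membered ring has become a bicyclic skeleton. C6 ends up bonded to sulfur, the ring oxygen, C9 and O3.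

The transition state of this step is exo, and its reacting atoms form a ring of six atoms. The saddle point and the minima on both sides were optimised at B3LYP-D3(BJ)/def2-SVP; B3LYP/def2-SVP and M06-2X/6-31G(d) enter as single points on those geometries. How high is the barrier at each of these levels? How far apart do the levels place it? And what reaction energy goes with each of them?

The level is B3LYP-D3(BJ)/def2-SVP in the gas phase, the energies are given in electronic energy and a barrier is counted from the separated molecules, unless something else is named. In the calculation, at B3LYP-D3(BJ)/def2-SVP, in electronic energy, the D3(BJ) dispersion term lowers the barrier, counted from the separated molecules, by 8.9 kcal/mol. As for the remaining single point, set against B3LYP-D3(BJ)/def2-SVP, M06-2X/6-31G(d)//B3LYP-D3(BJ)/def2-SVP raises the barrier, counted from the separated molecules, by 5.6 kcal/mol; both barriers are in electronic energy in the gas phase. Over this saddle point, the barrier in electronic energy above the separated molecules in the gas phase, always with the saddle point and the minima on both sides as optimised at B3LYP-D3(BJ)/def2-SVP, comes to 12.6 kcal/mol at B3LYP-D3(BJ)/def2-SVP, 21.5 kcal/mol at B3LYP/def2-SVP and 18.2 kcal/mol at M06-2X/6-31G(d).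

Now the reaction energies. The calculation finds a reaction energy of -2.6 kcal/mol at B3LYP-D3(BJ)/def2-SVP in the gas phase, in electronic energy, between the separate, relaxed molecules of the two sides. Next comes a reaction energy of 5.6 kcal/mol at B3LYP/def2-SVP//B3LYP-D3(BJ)/def2-SVP in the gas phase, in electronic energy, between the separate, relaxed molecules of the two sides. The third value is a reaction energy of -8.2 kcal/mol at M06-2X/6-31G(d)//B3LYP-D3(BJ)/def2-SVP in the gas phase, in electronic energy, between the separate, relaxed molecules of the two sides.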